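`N#CC[N:6]=[N+:2]=[N-:9].C[C:7]#[C:3]c1ccoc1`

What does the group on N6 do to this reaction when cyanomethyl is swapped for trimethylsilyl?

Here is the cyanomethyl member as drawn: `N#CC[N:6]=[N+:2]=[N-:9].C[C:7]#[C:3]c1ccoc1>>C[c:7]1[n:9][n:2][n:6](CC#N)[c:3]1-c1ccoc1`. Its azide is `N#CC[N:6]=[N+:2]=[N-:9]`. The trimethylsilyl member has `C[Si](C)(C)[N:6]=[N+:2]=[N-:9]` in that place, with the same alkyne, `C[C:7]#[C:3]c1ccoc1`. C3 carries the furan ring and C7 carries the methyl group. Two bonds form, N6-C3 and N9-C7. The product ring has five atoms: N6, N2, N9, C7 and C3. The swap touches one group and nothing else. That group sits directly on N6, an atom that gains a bond in this step.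

Three things are open. Does the barrier move, and in which direction? Which new bond answers to the swap: N6-C3, on the atom that holds the group, or N9-C7 at the other end of the azide? And does the step finish at the same place in both members?

Barrier to begin with. Unless something else is named, barriers are counted from the separated molecules and given in electronic energy, in the gas phase, at ωB97M-V/def2-TZVP//B3LYP-D3(BJ)/def2-SVP. In the calculation, going from the cyanomethyl member to the trimethylsilyl member raises the barrier in electronic energy above the separated molecules at ωB97M-V/def2-TZVP//B3LYP-D3(BJ)/def2-SVP in the gas phase by 4.4 kcal/mol, from 18.7 kcal/mol to 23.1 kcal/mol.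

Now the two saddle points, bond by bond. Bond orders are Wiberg bond orders in the IAO basis, at B3LYP-D3(BJ)/def2-SVP. N6 holds the group and is one end of a forming bond. The bond to ask about at the start is N6-C3: do its length and its progress shift between the members? The two members are about the same in the N6-C3 distance, the share of its change in bond order that N6-C3 has made and the share of its change in bond order that N9-C7 has made, all at the transition state.

The other end of the azide is N9, joined to N6 through N2. Its partner is C7, the alkyne carbon with the methyl group. What about the length of N9-C7? N9-C7 at the transition state of the trimethylsilyl member, 2.08 Å, is shorter than that bond at the transition state of the cyanomethyl member, 2.15 Å.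

And inside each member, how do the two new bonds stand against each other in length? N6-C3 at the transition state of the cyanomethyl member, 2.24 Å, is longer than N9-C7, 2.15 Å, and N9-C7 at the transition state of the trimethylsilyl member, 2.08 Å, is shorter than N6-C3, 2.22 Å. Length is one measure and bond order another, so which of the two has come further by bond order? N9-C7 and N6-C3 are about equally far along at the transition state of the cyanomethyl member, and at the transition state of the trimethylsilyl member, N9-C7 and N6-C3 are about equally far along. Where do these saddle points sit on the path? The transition state is early in both members.

Next, the end of the step. Each product keeps its group on N6 of the new ring: `Cc1nnn(CC#N)c1-c1ccoc1` and `Cc1nnn([Si](C)(C)C)c1-c1ccoc1`. Comparing the two, the reaction energy in electronic energy between the separate, relaxed molecules of the two sides at ωB97M-V/def2-TZVP//B3LYP-D3(BJ)/def2-SVP in the gas phase for the trimethylsilyl member, -64.9 kcal/mol, is higher than that for the cyanomethyl member, -73.0 kcal/mol.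

Does the N9-C7 distance go along with the barrier in this pair?

In this pair the lower barrier in electronic energy above the separated molecules at ωB97M-V/def2-TZVP//B3LYP-D3(BJ)/def2-SVP in the gas phase goes with the longer N9-C7 distance at the transition state.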